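`O=[c:9]1[o:4][c:1](-c2ccccc2)[n:7][n:6]1-c1cccnc1`

What has to happen in this ring for carbon dioxide to leave, and how high is the barrier to that?

The bonds to look at are C1-O4 and N6-C9, in the reaction `O=[c:9]1[o:4][c:1](-c2ccccc2)[n:7][n:6]1-c1cccnc1>>O=[C:9]=[O:4].c1ccc([C:1]#[N+:7][N-:6]c2cccnc2)cc1`. Both break, and no new bond forms between atoms that were apart.

Let us read the reactant slowly. It holds a five-membered ring of two carbons, two nitrogens and one oxygen. Walk round it from the carbonyl carbon: C9 is bonded to O4, O4 to C1, C1 to N7, N7 to N6, and N6 back to C9. C9 also carries a carbonyl oxygen outside the ring. C1 carries a phenyl group, and C1-N7 is the double bond of the ring as drawn. N6 carries a six-membered ring with one nitrogen in it, attached meta to that ring nitrogen. Neither the phenyl group nor the six-membered ring on N6 has a bond on the list of changes, and both ride along as drawn.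

Now cut the ring at the two bonds named. O4 stays with C9, and the carbonyl oxygen stays there too, so that fragment is carbon dioxide. It needs a double bond to each oxygen, so C9-O4 rises to a double bond. What remains is an open chain of C1, N7 and N6, with the phenyl group at one end and the nitrogen-bearing ring at the other. In the product as drawn, C1-N7 rises to a triple bond. Count the bonds at each atom of the chain: C1 has four, counting the one to the phenyl group, and N7 has four, so it bears a positive formal charge. N6 has two, one to N7 and one to its six-membered ring, so it bears a negative formal charge. The chain is neutral overall, as is the reactant.

All of this happens in the same step, across one saddle point. How high is it?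

Each number in a solvent rests on single points at the gas-phase geometries, in electronic energy at B3LYP-D3(BJ)/def2-SVP, and is set against the gas phase; the barrier is counted from the minimum at the reactant end of the path; up to 0.5 kcal/mol counts as about the same. For this loss of carbon dioxide the calculation gives a barrier of 52.5 kcal/mol in the gas phase. Acetonitrile lowers the barrier by 2.7 kcal/mol in the conductor-like model and lowers it by 2.3 kcal/mol in SMD. Toluene lowers the barrier by 1.4 kcal/mol in the conductor-like model and lowers it by 1.1 kcal/mol in SMD. Acetonitrile leaves the barrier 1.3 kcal/mol below where toluene leaves it, both in the conductor-like model. Charges are IAO charges. The labelled atoms are the ring atoms C1, O4, N6, N7 and C9 as drawn: C1-O4 and N6-C9 break, C1-N7 rises to a triple bond, and C9-O4 rises to a double bond. Signs aside, the labelled atoms bear about as much charge at the transition state as at the reactant end of the path. Of every 100 steps computed alike whose labelled atoms bear about as much charge, signs aside, at the transition state, acetonitrile in the conductor-like model lowers the barrier in 46, leaves it about the same in 36 and raises it in 18: this step is one of the 46 with the lower barrier; in SMD acetonitrile lowers this step's barrier.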